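Dimethyl sulfide, `C[S:7]C`, has two methyl groups on its sulfur, S7, and S7 bears no oxygen and no hydrogen. Peracetic acid, `C[C:4](=[O:2])[O:8][OH:9]`, has a methyl group on its carbonyl carbon, C4. Two oxygens also sit on C4: O2, drawn with a double bond to C4, and O8, drawn with a single bond. O8 is joined by a single bond to a second oxygen, O9, and O9 carries the hydrogen H9. The reaction as drawn is `C[S:7]C.C[C:4](=[O:2])[O:8][OH:9]>>C[S:7](C)=[O:9].C[C:4]([OH:2])=[O:8]`. The step drawn here, read from left to right, is an oxidation of a sulfide or thiophene at sulfur by a peracid.

Reading the two sides of the arrow against each other, two bonds form, two break, and two others change order. S7-O9 forms: sulfur takes on the oxygen O9, which had no bond to sulfur in the reactant. O9-O8 breaks, so the link between the two peroxide oxygens is lost. O9-H9 breaks as well, and H9-O2 forms: the hydrogen H9 leaves O9 and ends up on O2, the oxygen drawn as the carbonyl oxygen in the reactant. On the carbon side, O8-C4 rises to a double bond and C4-O2 drops to a single bond, so the two oxygens on C4 swap their drawn roles. The three methyl groups are the same on both sides of the arrow, and no carbon-hydrogen bond changes. New in the products are the sulfur-oxygen bond of dimethyl sulfoxide, `C[S:7](C)=[O:9]`, where S7 now bears O9 beside its two methyl groups, and the hydroxyl group on O2 of acetic acid, `C[C:4]([OH:2])=[O:8]`, where C4 now bears O8 as its doubly bonded oxygen.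

B3LYP-D3(BJ)/def2-SVP for energies, geometries and harmonic frequencies alike, ideal gases at 298.15 K and 1 atm each; in this class two molecules meet at the saddle point, and barriers count from the separated molecules. The Gibbs free energy of activation is the electronic barrier plus the changes in zero-point energy and thermal enthalpy, plus the entropy term, which is minus the temperature times the change in entropy. This reaction's barrier: 4.8 kcal/mol in electronic energy, 14.0 kcal/mol in free energy; the correction is +9.2 kcal/mol. By itself the entropy term is +9.3 kcal/mol: two molecules that moved freely are one unit at the saddle point, and that motion is now vibration. Four in five of 69 counted reactions of the class show a correction from +9.8 kcal/mol to +11.9 kcal/mol, median +10.5 kcal/mol; here it lies under that range. Among these reactions a correction of +10.5 kcal/mol brought the electronic barrier to the one in free energy, within a margin of 1.4 kcal/mol, in at least four cases in five. For this reaction the sum is 15.3 kcal/mol, the computed barrier 14.0 kcal/mol: a gap of 1.3 kcal/mol, inside the margin; the margin is the longer of that range's two sides from the median, so a reaction beyond the end nearer the median can still lie inside it.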